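Question: how does `C[C@@]1(O)C[C@H]1O` lose dihydrogen to give `C=C(O)CC=O`, how high is the barrier, and what does the transition state look like?

The forecaster thought of a single fragmentation with no ionic intermediate on the way. It reasoned that electrons set free at the ring bond would flow to the methyl carbon on one side and to the hydroxyl oxygen on the other. The forecaster pictured a cyclic array of the reacting atoms that would pass bonding around all at once. Bringing a methyl hydrogen and a hydroxyl hydrogen close enough to join was expected to be geometrically demanding. The forecaster argued that opening the small ring and making a carbonyl group should take away part of the cost. It thought that parting a carbon-hydrogen and an oxygen-hydrogen bond at once would still ask for a great electronic reorganisation, so that the climb should be a high one. For the geometry, the forecaster judged the methyl carbon-hydrogen bond to be the softer of the two bonds to hydrogen and expected it to be stretched considerably. The stiffer oxygen-hydrogen bond was expected to be stretched by a smaller amount. The forecaster reasoned that the ring bond would have to be cleaved substantially for the electron flow to make sense, while the driving force should pull the saddle point the other way. The two pulls together should leave a central transition state.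

Now the structures themselves, with labels: `O[C@:3]1([CH3:4])C[C@H:8]1[OH:1]>>O[C:3](C[CH:8]=[O:1])=[CH2:4].[H][H]`. C3 carries a hydroxyl group and the methyl carbon C4. C8 carries O1. C3 and C8 are neighbours in a three-membered ring. In the step C3-C8 breaks, C4-H4 breaks, O1-H1 breaks and H4-H1 forms. C4-C3 rises to a double bond, and C8-O1 rises to a double bond. At the saddle point the reacting atoms form a ring of six atoms, and the path runs in one stage.

The geometry comes next. The methyl bond starts with C4-H4 at 1.10 Å at the reactant end of the path, and the optimised saddle point has C4-H4 at 1.47 Å at the transition state. The forecast of 1.50 Å for C4-H4 came out 0.03 Å too long, which counts as a hit. The hydroxyl bond starts with O1-H1 at 0.97 Å at the reactant end of the path and reaches O1-H1 at 1.30 Å at the transition state. On this second bond to hydrogen, the forecast of 1.22 Å for O1-H1 came out 0.08 Å too short, which counts as a hit. The ring bond goes from C3-C8 at 1.50 Å at the reactant end of the path to C3-C8 at 2.06 Å at the transition state, and the two hydrogens stand with H4-H1 at 0.99 Å.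

For the energy a convention is needed: energies are given in electronic energy at ωB97M-V/def2-TZVP//B3LYP-D3(BJ)/def2-SVP in the gas phase, unless something else is named, and a barrier is counted from the minimum at the reactant end of the path. The calculation finds a 66.1 kcal/mol barrier in electronic energy above the minimum at the reactant end of the path at ωB97M-V/def2-TZVP//B3LYP-D3(BJ)/def2-SVP in the gas phase. As to this height, the blind forecast of 68.0 kcal/mol for the barrier in electronic energy above the minimum at the reactant end of the path at ωB97M-V/def2-TZVP//B3LYP-D3(BJ)/def2-SVP in the gas phase came out 1.9 kcal/mol too high, which counts as a hit.

What remains is the place of the saddle point on the path. In what comes now, by bond order is meant the Wiberg bond order in the IAO basis, by charge the IAO charge, at B3LYP-D3(BJ)/def2-SVP. Bond by bond, H4-H1 stands at 43% of its change in bond order at the transition state, C4-H4 stands at 54% of its change in bond order and C3-C8 stands at 62% of its change in bond order. Likewise O1-H1 stands at 54% of its change in bond order, and on average the four forming and breaking bonds stand at 53% of their change in bond order. Regarding the position, the blind forecast that the transition state would be central holds: the transition state is central.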